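`O=c1o[cH:4][cH:5][c:1](C(F)(F)F)[cH:9]1.CS[C:8]#[CH:7]>>CS[C:8]1=[CH:7][C@H:4]2OC(=O)[C@@H:9]1[C:1](C(F)(F)F)=[CH:5]2`

`O=c1o[cH:4][cH:5][c:1](C(F)(F)F)[cH:9]1.FC(F)(F)[C:8]#[CH:7]>>O=C1O[C@H:4]2[CH:5]=[C:1](C(F)(F)F)[C@@H:9]1[C:8](C(F)(F)F)=[CH:7]2`

Taken from left to right as drawn, the one reaction is a Diels-Alder reaction of a 2-pyrone with an alkyne and so is the other.

The methylthio member and the trifluoromethyl member start from one and the same pyrone, a six-membered ring that holds a ring oxygen and a carbonyl group and carries a trifluoromethyl group. That group stands on C1, whose ring neighbours are C5 and C9, and the ring oxygen is bonded to C4. Each left-hand side also holds a terminal alkyne, with C8 triple-bonded to C7 and a hydrogen on C7. Each right-hand side is one bridged bicyclic molecule built on a six-membered carbon ring. That ring runs C4, C5, C1, C9, C8, C7, and the oxygen and the carbonyl carbon of the pyrone link C4 to C9 as a bridge. Two bonds form, the same in both members: C9-C8 and C4-C7. No bond breaks as drawn. The triple bond C8-C7 becomes a double bond, C9-C1 and C5-C4 each drop to a single bond, and C1-C5 rises to a double bond. The one group that is changed stands on C8: a methylthio group, bonded through sulfur, in the methylthio member, and a trifluoromethyl group, bonded through carbon, in the trifluoromethyl member. On both sides it sits directly on C8, an atom whose bonds change. On the left-hand side C8 is an alkyne carbon; on the right-hand side it is a ring carbon bonded to C9 and double-bonded to C7.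

Only the medium changes; the reaction energies stay electronic and at B3LYP-D3(BJ)/def2-SVP; the four numbers rest on the structures optimised in the gas phase; reaction energies are ranked with their signs, the more negative being the lower, and not ranked at 1.0 kcal/mol or less apart; right-hand side less left-hand side, taken between the separate, relaxed molecules of the two sides: that is either member's reaction energy.

For the reaction energy in the gas phase the calculation returns -42.9 kcal/mol for the methylthio member and -45.4 kcal/mol for the trifluoromethyl member, so that the trifluoromethyl member lies 2.5 kcal/mol lower.

In a conductor-like polarizable continuum model of toluene the reaction energy of the methylthio member is -42.4 kcal/mol and that of the trifluoromethyl member -45.2 kcal/mol, so that the trifluoromethyl member lies 2.8 kcal/mol lower.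

The difference, the trifluoromethyl member's reaction energy less the methylthio member's, is what a formal exchange would cost or give: the trifluoromethyl member's reaction forwards together with the methylthio member's backwards.

The shifts from the gas phase to the conductor-like model of toluene are +0.5 kcal/mol (the methylthio member) and +0.2 kcal/mol (the trifluoromethyl member); the difference between the two changes by 0.3 kcal/mol, from -2.5 kcal/mol to -2.8 kcal/mol.

The count for this class covers 533 pairs built from 315 reactions: 0.3 kcal/mol is the median size of a difference's change, 1.1 kcal/mol that of a reaction energy's shift; in eight pairs out of ten the change is 0.5 kcal/mol or less; a lower member can be named in the gas phase in 414 pairs: in the conductor-like model of toluene the same member is lower in 395, the other in none, and the call is too close in 19; this pair was itself counted.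

On a further pair from this class, the difference in the gas phase is kept as the estimate in the conductor-like model of toluene, with 0.5 kcal/mol either way covering eight cases out of ten; the ranking is kept in 395 of 414 ranked pairs; one reaction energy alone shifts by 1.1 kcal/mol in the median, at least double the 0.3 kcal/mol of a difference; the accuracy of the continuum model is not what these counts test.

The rule, applied to this pair, misses by 0.3 kcal/mol, within the 0.5 kcal/mol allowed; the ranking is the same both times: the trifluoromethyl member lies lower in the gas phase and in the conductor-like model of toluene.

How often such an estimate holds was counted on some computed cases of the class; for further cases it may hold less often.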